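`c1c(cc(c(c1Cl)O)Cl)-c1ccc2ncc(c(c2n1)[NH:1][C@@H:2]1[CH2:4][CH2:5][C@@H:7]([CH2:6]N)[CH2:3][CH2:8]1)C(=O)OCC`

Start with what stays the same on both sides of this step: the fused pair of aromatic rings with their ring nitrogens, the ethyl ester on that core, the phenyl ring carrying a hydroxyl between its chlorines, and the handedness at C2 and at C7.

`c1c(cc(c(c1Cl)O)Cl)-c1ccc2ncc(c(c2n1)[NH:1][C@@H:2]1[CH2:4][CH2:5][C@@H:7]([CH2:6]N)[CH2:3][CH2:8]1)C(=O)OCC`

No bond forms or breaks: this is a cyclohexane ring passing out of its chair.

Find that ring in the drawing. Follow it round and you pass from C2 through C8 and C3 to C7, then back through C5 and C4, all of them carbon, with C2 and C7 facing each other across the ring. These are the atoms that move, and the aromatic core and the arm on C7 ride along on them.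

The source of the energies and geometries is a neural network potential, OrbMol v2.

Now read what sits on the ring. C2 carries N1, a secondary amine nitrogen that ties the ring to the aromatic core, at the carbon beside the one bearing the ester. C7 carries C6, a methylene that ends in a primary amine. Each of these ring carbons keeps a hydrogen, and C3, C4, C5 and C8 are plain methylenes.

The drawing gives you connections and handedness, and it leaves the shape open. Which way do the groups on the ring point at the start? The chair is the one in which N1 on C2 is equatorial and C6 on C7 is equatorial. Where does the ring go from there? A chair stands at the start and a twist-boat at the end. How deep is the pucker along the way? In the chair the total pucker of the ring is 0.58 Å, at the saddle point 0.59 Å, in the twist-boat 0.79 Å.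

What does the passage cost? Values are gas-phase electronic energy, measured from the starting minimum, if nothing else is said. The ring has to cross a barrier of 11.9 kcal/mol in electronic energy. The path was traced from a single initial conformer. And where does it arrive? The step ends 6.2 kcal/mol above its start in electronic energy. From that end you pay 5.7 kcal/mol in electronic energy for the reverse step.

What happens once heat enters the account? The ring then faces a free energy barrier of 12.2 kcal/mol at 298 K (Grimme's treatment of low modes). In free energy at 298 K, end minus start is 6.3 kcal/mol.

The potential imitates ωB97M-V with def2-TZVPD. Last, mark the edges of your map. Other ways out of this chair, and the other chair, were not computed.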